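The bonds of this step change in a ring of six reacting atoms at the saddle point, and the reaction as drawn names them: `F[C:8]([CH:2]=[CH2:6])=[CH2:3].c1coc([CH:5]=[S:7])n1>>F[C:8]1=[CH:2][CH2:6][C@@H:5](c2ncco2)[S:7][CH2:3]1`. Going round that ring, the atoms run C5, C6, C2, C8, C3, S7. The left side holds two molecules. In the diene, C8 carries the fluorine and is joined to C2, with the double bonds C2-C6 and C8-C3 at the two ends. In the thiocarbonyl compound, C5 is double-bonded to S7 and carries a five-membered ring that holds oxygen and nitrogen. Reading across to the right side, C6-C5 forms and C3-S7 forms; these are the two new bonds. C2-C8 rises to a double bond. C6-C2 drops to a single bond, C8-C3 drops to a single bond, and C5-S7 drops to a single bond. The product is a six-membered ring that holds sulfur, with the fluorine still on C8. The step drawn here, read from left to right, is a hetero-Diels-Alder reaction of a diene with a thiocarbonyl compound. The transition state of this step is exo.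

How high is the barrier, how much energy does the step give off, and how far do these numbers differ from one level of theory to another? The saddle point and the minima on both sides were optimised at B3LYP-D3(BJ)/def2-SVP in the gas phase, and every other level in this paragraph is a single point on those geometries. Energies are given in electronic energy at B3LYP-D3(BJ)/def2-SVP in the gas phase and a barrier is counted from the separated molecules, unless something else is named. The step has a barrier of 3.7 kcal/mol above the separated molecules, in electronic energy at B3LYP-D3(BJ)/def2-SVP in the gas phase. Between its two sides the calculation finds a -38.8 kcal/mol reaction energy between the separate, relaxed molecules of the two sides, in electronic energy at B3LYP-D3(BJ)/def2-SVP in the gas phase.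

The first single point keeps the basis set of the optimisation. Here the step has a barrier of 12.5 kcal/mol above the separated molecules, in electronic energy at B3LYP/def2-SVP//B3LYP-D3(BJ)/def2-SVP in the gas phase. Its two sides are separated by a -29.9 kcal/mol reaction energy between the separate, relaxed molecules of the two sides, in electronic energy at B3LYP/def2-SVP//B3LYP-D3(BJ)/def2-SVP in the gas phase. From B3LYP-D3(BJ)/def2-SVP to B3LYP/def2-SVP//B3LYP-D3(BJ)/def2-SVP the barrier, counted from the separated molecules, rises by 8.8 kcal/mol; both barriers are in electronic energy in the gas phase.

The next single point differs from the geometry's own level in functional and in basis set. The step now shows a barrier of 6.9 kcal/mol above the separated molecules, in electronic energy at M06-2X/6-311+G(d,p)//B3LYP-D3(BJ)/def2-SVP in the gas phase. For the two sides, the calculation yields a -41.9 kcal/mol reaction energy between the separate, relaxed molecules of the two sides, in electronic energy at M06-2X/6-311+G(d,p)//B3LYP-D3(BJ)/def2-SVP in the gas phase. From B3LYP-D3(BJ)/def2-SVP to M06-2X/6-311+G(d,p)//B3LYP-D3(BJ)/def2-SVP the barrier, counted from the separated molecules, rises by 3.2 kcal/mol; both barriers are in electronic energy in the gas phase.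

Then comes a single point that shares its basis set with the one just named and differs from it in the functional. The step here has a barrier of 9.1 kcal/mol above the separated molecules, in electronic energy at ωB97X-D/6-311+G(d,p)//B3LYP-D3(BJ)/def2-SVP in the gas phase. The two sides stand apart by a -42.0 kcal/mol reaction energy between the separate, relaxed molecules of the two sides, in electronic energy at ωB97X-D/6-311+G(d,p)//B3LYP-D3(BJ)/def2-SVP in the gas phase. From B3LYP-D3(BJ)/def2-SVP to ωB97X-D/6-311+G(d,p)//B3LYP-D3(BJ)/def2-SVP the barrier, counted from the separated molecules, rises by 5.4 kcal/mol; both barriers are in electronic energy in the gas phase.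

The last single point differs from the one before it in the basis set alone. The step carries a barrier of 9.7 kcal/mol above the separated molecules, in electronic energy at ωB97X-D/def2-TZVP//B3LYP-D3(BJ)/def2-SVP in the gas phase. Its two sides are separated by a -40.9 kcal/mol reaction energy between the separate, relaxed molecules of the two sides, in electronic energy at ωB97X-D/def2-TZVP//B3LYP-D3(BJ)/def2-SVP in the gas phase. From B3LYP-D3(BJ)/def2-SVP to ωB97X-D/def2-TZVP//B3LYP-D3(BJ)/def2-SVP the barrier, counted from the separated molecules, rises by 6.0 kcal/mol; both barriers are in electronic energy in the gas phase.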